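Five alkynes meet one and the same three-atom molecule, and the place to look is the carbon that carries the varied group. As drawn for the 4-(trifluoromethyl)phenyl member, the reaction runs `[CH:8]#[N+:1][CH2-:9].FC(F)(F)c1ccc([C:4]#[CH:7])cc1>>FC(F)(F)c1ccc([C:4]2=[CH:7][CH:8]=[N:1][CH2:9]2)cc1`. The nitrile ylide `[CH:8]#[N+:1][CH2-:9]` is a chain of three heavy atoms. C8 bears one hydrogen and is triple-bonded to N1, N1 carries a positive formal charge, and C9 is a methylene end with a negative formal charge. The alkyne `FC(F)(F)c1ccc([C:4]#[CH:7])cc1` has a terminal carbon, C7, with its hydrogen, and an inner carbon, C4. The varied group sits directly on C4 and is one atom removed from C7.

Which bonds are new? In every member two bonds form, C8-C7 and C9-C4, and none is drawn as breaking. The end carbon C8 meets the terminal alkyne carbon C7, and the methylene end C9 meets the carbon that bears the group. The product as drawn, `FC(F)(F)c1ccc(C2=CC=NC2)cc1`, holds a five-membered ring with one nitrogen in it.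

What differs from member to member? Only the group on C4. Three members carry a phenyl ring there, with a substituent para to the alkyne: `[CH:7]#[C:4]c1ccc(C(F)(F)F)cc1` with trifluoromethyl, `[CH:7]#[C:4]c1ccc([N+](=O)[O-])cc1` with nitro and `[CH:7]#[C:4]c1ccc(F)cc1` with fluorine. In these three the atom bound to C4 is a ring carbon. The other two place an atom with three methyl groups on C4: silicon in `[CH:7]#[C:4][Si](C)(C)C` and a quaternary carbon in `[CH:7]#[C:4]C(C)(C)C`. As drawn, then, the members sort into two groups, and the atom on C4 tells them apart.

What order of barriers would one expect from these drawings alone? The forecaster reasoned that the nitrile ylide would be strongly nucleophilic, with its high-lying filled orbital centred on C9, but probably mistook the end, as in this ylide that orbital is usually taken to be largest on C8. It reasoned that the barrier would fall as the alkyne became a better electron acceptor. The aryl ring should conjugate with the triple bond and should lower the empty orbital of the alkyne, so all three aryl members should sit below the other two. The para substituent would tune this effect. The nitro group should be the strongest acceptor and should give the lowest barrier. The trifluoromethyl group should be a weaker acceptor and should come next. The forecaster judged that the fluoro group would leave the aryl alkyne nearly neutral, and that it would give the highest of the three aryl barriers. Silicon should lower the empty orbital of the alkyne through its polarisable bonds and its low-lying antibonding orbitals. The tert-butyl group should raise that orbital as a pure donor. Its three methyl groups should also weigh on the carbon that C9 must attack, and both effects should push its barrier to the top. The forecaster concluded that the trimethylsilyl member would sit just below the tert-butyl member, with both above the aryl members.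

How high are the five barriers in the calculation? Unless something else is named, barriers are counted from the separated molecules and given in electronic energy, in the gas phase, at ωB97M-V/def2-TZVP//B3LYP-D3(BJ)/def2-SVP. The blind forecast that the barriers would rise in the order the 4-nitrophenyl member, the 4-(trifluoromethyl)phenyl member, the 4-fluorophenyl member, the trimethylsilyl member and the tert-butyl member does not hold: in rising order of the barrier in electronic energy above the separated molecules at ωB97M-V/def2-TZVP//B3LYP-D3(BJ)/def2-SVP in the gas phase: the trimethylsilyl member, 7.2 kcal/mol, and the 4-nitrophenyl member, 7.3 kcal/mol, and the 4-(trifluoromethyl)phenyl member, 7.8 kcal/mol, about the same; the 4-fluorophenyl member, 9.2 kcal/mol; the tert-butyl member, 11.4 kcal/mol. The five members span a range of 4.2 kcal/mol between the lowest and the highest value of the barrier in electronic energy above the separated molecules at ωB97M-V/def2-TZVP//B3LYP-D3(BJ)/def2-SVP in the gas phase in the series. A second set of energies spans a range of 5.6 kcal/mol between the lowest and the highest value of the barrier in electronic energy above the separated molecules at B3LYP-D3(BJ)/def2-SVP in the gas phase in the series.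

What does each ring closure come to overall? Closing the ring yields a reaction energy of -95.9 kcal/mol in electronic energy between the separate, relaxed molecules of the two sides at ωB97M-V/def2-TZVP//B3LYP-D3(BJ)/def2-SVP in the gas phase for the 4-(trifluoromethyl)phenyl member. Beside it stands a reaction energy of -96.1 kcal/mol in electronic energy between the separate, relaxed molecules of the two sides at ωB97M-V/def2-TZVP//B3LYP-D3(BJ)/def2-SVP in the gas phase for the 4-nitrophenyl member. The fluorinated ring comes with a reaction energy of -95.7 kcal/mol in electronic energy between the separate, relaxed molecules of the two sides at ωB97M-V/def2-TZVP//B3LYP-D3(BJ)/def2-SVP in the gas phase for the 4-fluorophenyl member. The quaternary carbon brings a reaction energy of -94.8 kcal/mol in electronic energy between the separate, relaxed molecules of the two sides at ωB97M-V/def2-TZVP//B3LYP-D3(BJ)/def2-SVP in the gas phase for the tert-butyl member. The silicon case brings a reaction energy of -88.6 kcal/mol in electronic energy between the separate, relaxed molecules of the two sides at ωB97M-V/def2-TZVP//B3LYP-D3(BJ)/def2-SVP in the gas phase for the trimethylsilyl member. Does the reaction energy go along with the barrier here? Among the five members, in two of the four pairs that differ in both, the lower barrier in electronic energy above the separated molecules at ωB97M-V/def2-TZVP//B3LYP-D3(BJ)/def2-SVP in the gas phase goes with the lower reaction energy between the separate, relaxed molecules of the two sides, in the other two with the higher: the two do not go one way together; in three further pairs the barrier differs though the reaction energy does not. The next quantity is a distance at the transition state.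

C9-C4 is the new bond at the carbon that carries the varied group. The optimised structures show a C9-C4 distance of 2.55 Å at the transition state of the 4-fluorophenyl member, a C9-C4 distance of 2.57 Å at the transition state of the tert-butyl member and a C9-C4 distance of 2.60 Å at the transition state of the trimethylsilyl member. Beside these stand a C9-C4 distance of 2.61 Å at the transition state of the 4-(trifluoromethyl)phenyl member and a C9-C4 distance of 2.69 Å at the transition state of the 4-nitrophenyl member. Does the C9-C4 distance go along with the barrier here? Among the five members, in every pair that differs in both, the lower barrier in electronic energy above the separated molecules at ωB97M-V/def2-TZVP//B3LYP-D3(BJ)/def2-SVP in the gas phase goes with the longer C9-C4 distance at the transition state; in two further pairs the barrier differs though that distance does not. The two forming bonds come next.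

Bond orders are Wiberg bond orders in the IAO basis, at B3LYP-D3(BJ)/def2-SVP. How far has the reaction come at the transition state? The transition state is early in all five members. For the nitro-bearing ring, on average the two forming bonds stand at 18% of their change in bond order at the transition state of the 4-nitrophenyl member. Bond by bond, C8-C7 has made 23% of its change in bond order, and C9-C4 has made 13% of its change in bond order. The tert-butyl case reads differently: C8-C7 has made 20% of its change in bond order at the transition state of the tert-butyl member, and C9-C4 has made 20% of its change in bond order.

How evenly do the two bonds share the change across all five? In rising order of the synchronicity at the transition state: the 4-nitrophenyl member, 0.72; the 4-(trifluoromethyl)phenyl member, 0.80; the 4-fluorophenyl member, 0.89, and the trimethylsilyl member, 0.92, about the same; the tert-butyl member, 0.99. Two members have a statement of their own on this pair of bonds: at the transition state of the tert-butyl member, C8-C7 and C9-C4 are about equally far along, and C8-C7 and C9-C4 are about equally far along at the transition state of the trimethylsilyl member.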